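`CO[C:2](=[CH2:1])[CH2:9][CH2:5][C:8](c1ccccc1)=[CH2:3]`

Which number is "the barrier" of this step, when one and the same saddle point can be quoted in several ways?

Let us begin with the molecule, `C=C(CCC(=C)c1ccccc1)OC`. C2 carries a methoxy group and a double bond to the methylene end C1. C8 carries a phenyl group and a double bond to the methylene end C3. The bond C9-C5 links the two halves: C9 is attached to C2, and C5 is attached to C8.

In the step, C1-C3 forms and C9-C5 breaks. C2-C9 rises to a double bond, C5-C8 rises to a double bond, C1-C2 drops to a single bond and C8-C3 drops to a single bond. Drawn without labels, the product `C=C(CCC(=C)c1ccccc1)OC` is the same molecule as the reactant. At the transition state the reacting atoms form a ring of six atoms, in the shape of a boat.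

As drawn, from left to right, this step is a Cope rearrangement.

How high is this saddle point above the reactant? And how does the figure change from one kind of energy to the next?

Barriers are counted from the reactant at its lowest located minimum; unless something else is named they are given in electronic energy, in the gas phase, at ωB97M-V/def2-TZVP//B3LYP-D3(BJ)/def2-SVP. On that footing, the step has a barrier of 46.4 kcal/mol in electronic energy above the reactant at its lowest located minimum at ωB97M-V/def2-TZVP//B3LYP-D3(BJ)/def2-SVP in the gas phase.

Now take the kinds of energy one rung at a time. On the first rung, the step shows a barrier of 45.0 kcal/mol in electronic energy with zero-point energy above the reactant at its lowest located minimum at ωB97M-V/def2-TZVP//B3LYP-D3(BJ)/def2-SVP in the gas phase.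

The next rung is enthalpy, where the calculation arrives at a barrier of 44.7 kcal/mol in enthalpy above the reactant at its lowest located minimum at ωB97M-V/def2-TZVP//B3LYP-D3(BJ)/def2-SVP in the gas phase.

Free energy comes next, and the saddle point stands at a barrier of 46.2 kcal/mol in free energy (harmonic, 1 atm) above the reactant at its lowest located minimum at ωB97M-V/def2-TZVP//B3LYP-D3(BJ)/def2-SVP in the gas phase. Seen as a shift from the bare electronic number, going from electronic energy to free energy (harmonic, 1 atm) at B3LYP-D3(BJ)/def2-SVP in the gas phase moves the barrier, counted from the reactant at its lowest located minimum, by 0.2 kcal/mol, which counts as about the same.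

The treatment of the low modes is the next choice, and here the step has a barrier of 45.7 kcal/mol in free energy (low modes after Grimme, 1 atm) above the reactant at its lowest located minimum at ωB97M-V/def2-TZVP//B3LYP-D3(BJ)/def2-SVP in the gas phase.

One choice remains. A standard state is the reference pressure or concentration that a free energy is quoted for, and for a dissolved species it is a fixed concentration of that species. With the reference changed in this way, the step has a barrier of 46.2 kcal/mol in free energy (harmonic, 1 M) above the reactant at its lowest located minimum at ωB97M-V/def2-TZVP//B3LYP-D3(BJ)/def2-SVP in the gas phase. Taking up the low modes once more, the calculation ends at a barrier of 45.7 kcal/mol in free energy (low modes after Grimme, 1 M) above the reactant at its lowest located minimum at ωB97M-V/def2-TZVP//B3LYP-D3(BJ)/def2-SVP in the gas phase.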